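The labels in `CN(C)C(=O)[C:9]1=[CH:8][C:3](=O)[CH2:4]1>>CN(C)C(=O)[C:9]([CH:8]=[C:3]=O)=[CH2:4]` name one bond that has to be broken, C3-C4, and none that has to be made between atoms unbonded in the reactant. As drawn, from left to right, this step is an electrocyclic ring opening of a cyclobutenone to a vinylketene. The reactant, `CN(C)C(=O)[C:9]1=[CH:8][C:3](=O)[CH2:4]1`, is a four-membered carbocycle whose ring runs C3, C4, C9, C8 and back to C3. C3 is a ring carbonyl carbon and carries the ketone oxygen; C4 is a ring methylene carbon with two hydrogens; C8 bears one hydrogen; C9 bears the dimethylamide group through that group's carbonyl carbon. C8 and C9 share the ring double bond. C3-C4 breaks and the ring opens, and the product, `[CH2:4]=[C:9]([CH:8]=[C:3]=O)C(=O)N(C)C`, is an open chain. In it C3-C8 rises to a double bond, and C3 is bonded to two atoms, C8 and the oxygen, with a double bond to each. C8-C9 drops to a single bond. C9-C4 rises to a double bond, which turns C4 into a methylene end on C9. C9 has three carbon neighbours in the product: C4, C8 and the amide carbonyl carbon. Barriers are heights above the reactant at its lowest located minimum; the geometries are those optimised in the gas phase, and a solvent model enters by single-point energies on them; the barriers told here are electronic energies, all at B3LYP-D3(BJ)/def2-SVP. From the gas phase to a conductor-like polarizable continuum model of acetonitrile this step's barrier goes from 25.5 kcal/mol to 26.7 kcal/mol: a change of +1.2 kcal/mol. Across the 919 steps counted in this class, the median shift of the barrier is +1.4 kcal/mol; eight of ten lie between +0.4 kcal/mol and +2.1 kcal/mol; this step is one of the counted; it lies within that span. If a further step of this class is in question, to get the barrier in the conductor-like model of acetonitrile, add 1.4 kcal/mol to the one in the gas phase; the margin that goes with the estimate is 1.0 kcal/mol (so far does the span reach from its median); the margin is on the shift alone, not on how true the continuum model is; the margin of this class is larger than half of its median shift (1.0 kcal/mol against 1.4 kcal/mol): in eight of ten counted steps the barrier shifts the same way, by +0.4 kcal/mol at one end and +2.1 kcal/mol at the other. Carried out on this step, the rule gives 25.5 kcal/mol plus 1.4 kcal/mol, that is 26.9 kcal/mol; computed in the conductor-like model of acetonitrile, the barrier is 26.7 kcal/mol, and that leaves 0.2 kcal/mol, inside the margin; had nothing been added, 1.2 kcal/mol would lie between the two.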